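How large is the barrier for the loss of dinitrogen from `C[C@@]12C[C@@](C)(CO)[C@@H](C=N1)N=N2` at each level of theory used here, and what does each change of level do to it?

In the labelled structure `C[C@@]1(CO)C[C@:3]2(C)[N:2]=[CH:6][C@H:1]1[N:9]=[N:5]2`, the bridgehead C3 carries a methyl group and is bonded to N2, N5 and a methylene group. The bridgehead C1 carries one hydrogen and is bonded to C6, N9 and a quaternary carbon that holds a methyl group and a hydroxymethyl group. Three bridges of two atoms each link C1 and C3: C6 and N2, N9 and N5, and the quaternary carbon with the methylene group. The step breaks C3-N5 and N9-C1, and N5 and N9 leave as dinitrogen, `N#N`. In the six-membered ring that remains, `C[C:3]1=[N:2][CH:6]=[CH:1][C@](C)(CO)C1`, C3-N2 rises to a double bond, C1-C6 rises to a double bond and C6-N2 drops to a single bond.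

The saddle point of this step and the minima on both sides were optimised at B3LYP-D3(BJ)/def2-SVP, and every other level is a single point on those geometries. What does going from that level to another do to the barrier? And what barrier stands at each level? Unless something else is named, an energy here is an electronic energy at B3LYP-D3(BJ)/def2-SVP in the gas phase, and a barrier is counted from the reactant at its lowest located minimum.

Two of the other levels differ from the geometry's own in the basis set alone. With the first of them, in electronic energy in the gas phase, the change from B3LYP-D3(BJ)/def2-SVP to B3LYP-D3(BJ)/6-31G(d)//B3LYP-D3(BJ)/def2-SVP moves the barrier, counted from the reactant at its lowest located minimum, by 0.0 kcal/mol, which counts as about the same. With the second, in electronic energy in the gas phase, the change from B3LYP-D3(BJ)/def2-SVP to B3LYP-D3(BJ)/def2-TZVP//B3LYP-D3(BJ)/def2-SVP moves the barrier, counted from the reactant at its lowest located minimum, by 0.5 kcal/mol, which counts as about the same. With the third, which carries another functional too, in electronic energy in the gas phase, the change from B3LYP-D3(BJ)/def2-SVP to M06-2X/def2-TZVP//B3LYP-D3(BJ)/def2-SVP raises the barrier, counted from the reactant at its lowest located minimum, by 2.9 kcal/mol.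

Now the barriers themselves, in the same order. The loss of dinitrogen starts with a 5.9 kcal/mol barrier in electronic energy above the reactant at its lowest located minimum at B3LYP-D3(BJ)/def2-SVP in the gas phase. The first single point gives a 5.9 kcal/mol barrier in electronic energy above the reactant at its lowest located minimum at B3LYP-D3(BJ)/6-31G(d)//B3LYP-D3(BJ)/def2-SVP in the gas phase. Next comes a 5.4 kcal/mol barrier in electronic energy above the reactant at its lowest located minimum at B3LYP-D3(BJ)/def2-TZVP//B3LYP-D3(BJ)/def2-SVP in the gas phase. The step closes this series with an 8.9 kcal/mol barrier in electronic energy above the reactant at its lowest located minimum at M06-2X/def2-TZVP//B3LYP-D3(BJ)/def2-SVP in the gas phase.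

What energy separates the two sides of the step? The geometry's own level assigns it a -34.4 kcal/mol reaction energy in electronic energy between the separate, relaxed molecules of the two sides at B3LYP-D3(BJ)/def2-SVP in the gas phase. The first single point yields a -32.5 kcal/mol reaction energy in electronic energy between the separate, relaxed molecules of the two sides at B3LYP-D3(BJ)/6-31G(d)//B3LYP-D3(BJ)/def2-SVP in the gas phase. The second brings a -39.9 kcal/mol reaction energy in electronic energy between the separate, relaxed molecules of the two sides at B3LYP-D3(BJ)/def2-TZVP//B3LYP-D3(BJ)/def2-SVP in the gas phase. The third gives a -39.3 kcal/mol reaction energy in electronic energy between the separate, relaxed molecules of the two sides at M06-2X/def2-TZVP//B3LYP-D3(BJ)/def2-SVP in the gas phase.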